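`C[Si](C)(C)[C:9]1=[CH:6][C:2](=O)[C@H:1]1C#N`

Bonds to make and break, by label: C2-C1, C2-C6, C9-C1 and C6-C9, all four of them ring bonds of the reactant in this reaction: `C[Si](C)(C)[C:9]1=[CH:6][C:2](=O)[C@H:1]1C#N>>C[Si](C)(C)/[C:9]([CH:6]=[C:2]=O)=[CH:1]\C#N`.

As drawn, from left to right, this step is an electrocyclic ring opening of a cyclobutenone to a vinylketene.

Start with the reactant. Its four ring atoms are C1, C2, C6 and C9, joined in that order, and C9 is also bonded to C1. C2 is the carbonyl carbon: it holds a doubly bonded oxygen and has C1 and C6 as its ring neighbours. C1 is the saturated ring carbon. It carries a hydrogen and a cyano group, and it is a stereocentre as drawn. C6 and C9 are the alkene carbons of the ring, joined by a double bond. C6 carries a hydrogen. C9 carries a trimethylsilyl group, attached through silicon. So C1 stands between the carbonyl carbon and the silyl-bearing alkene carbon, and the cyano group sits on an end of the one bond that is lost.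

Now the changes. C2-C1 breaks. Nothing forms between atoms that were apart in the reactant: the other three changes are changes of order among atoms already joined. C2-C6 rises to a double bond. C9-C1 rises to a double bond. C6-C9 drops to a single bond.

The product is an open chain with no ring left. New in it is the ketene unit, with C6 doubly bonded to C2 and C2 doubly bonded to its oxygen, and the alkene C9-C1, with the trimethylsilyl group and the ketene arm on C9 and a hydrogen and the cyano group on C1. As drawn, the cyano group and the trimethylsilyl group stand on the same side of that double bond, and C1 is a stereocentre no longer.

In this class one molecule passes through the saddle point; level, geometries and harmonic frequencies: B3LYP-D3(BJ)/def2-SVP; an ideal gas, 298.15 K, 1 atm; barriers count from the minimum at the reactant end of the path.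

From electronic to Gibbs free energy a barrier adds three changes: zero-point energy, thermal enthalpy, and entropy times minus the temperature.

17.9 kcal/mol in electronic energy, 16.8 kcal/mol in free energy: a correction of -1.1 kcal/mol.

96 reactions of the class are counted: their median correction is -1.4 kcal/mol, and four of five run from -2.0 kcal/mol to -1.0 kcal/mol; here it lies inside that range.

For a further reaction of the class: its electronic barrier less 1.4 kcal/mol, margin 0.6 kcal/mol: enough in at least four of five counted reactions.

Here: 17.9 kcal/mol less 1.4 kcal/mol leaves 16.5 kcal/mol, against 16.8 kcal/mol computed: 0.3 kcal/mol apart, inside the margin.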